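`[CH2:8]=[O+:2][O-:3].CO[C:9]1=[CH:1]CCCC1=O`

When the group on C9 changes from methoxy to fluoro, methyl or chloro, which quantity changes along with the barrier?

What do the four reactions share? Each joins the same three-atom molecule, `C=[O+][O-]`, to the carbon-carbon double bond of a six-membered ring ketone. The step of the methoxy member is drawn as `[CH2:8]=[O+:2][O-:3].CO[C:9]1=[CH:1]CCCC1=O>>CO[C@@:9]12C(=O)CCC[C@@H:1]1[O:3][O:2][CH2:8]2`, and the labels carry over to the other three. Nothing leaves: every atom of both molecules ends up in the product. C8-C9 forms, and O3-C1 forms. C8-O2 drops to a single bond, and C9-C1 drops to a single bond. C9 and C1 each go from three neighbours to four. The drawn product carries a new five-membered ring with two adjacent oxygens, fused to the six-membered ring.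

What differs, and where does it sit? Only the group on C9 differs. That carbon stands next to the ketone carbon and takes up the new bond to C8. C1, at the other end of the double bond, bears a hydrogen in every member. The ketone, the three ring methylene groups and the three-atom molecule stay the same throughout. The methoxy member starts from `CO[C:9]1=[CH:1]CCCC1=O`, the fluoro member from `O=C1CCC[CH:1]=[C:9]1F`, the methyl member from `C[C:9]1=[CH:1]CCCC1=O` and the chloro member from `O=C1CCC[CH:1]=[C:9]1Cl`. Sorted by the atom that ties the group to C9, the fluoro and chloro members carry a halogen directly on the ring, the methoxy member an oxygen and the methyl member a carbon. The varied group therefore sits on a reacting atom itself, one bond away from C1.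

How high is the barrier for each group? Energies are given in electronic energy at ωB97M-V/def2-TZVP//B3LYP-D3(BJ)/def2-SVP in the gas phase, unless something else is named, and a barrier is counted from the separated molecules. In rising order of the barrier in electronic energy above the separated molecules at ωB97M-V/def2-TZVP//B3LYP-D3(BJ)/def2-SVP in the gas phase: the chloro member, -5.4 kcal/mol; the fluoro member, -4.3 kcal/mol, and the methyl member, -4.2 kcal/mol, about the same; the methoxy member, -2.9 kcal/mol. The four barriers span a range of 2.5 kcal/mol between the lowest and the highest value of the barrier in electronic energy above the separated molecules at ωB97M-V/def2-TZVP//B3LYP-D3(BJ)/def2-SVP in the gas phase in the series. Beside it stands a range of 1.8 kcal/mol between the lowest and the highest value of the barrier in electronic energy above the separated molecules at B3LYP-D3(BJ)/def2-SVP in the gas phase in the series. What remains is to take the other quantities one at a time: two distances, then charges, then the energy of the whole step.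

Where on the path do the four saddle points stand? For what comes next, bond orders are Wiberg bond orders in the IAO basis and charges are IAO charges, at B3LYP-D3(BJ)/def2-SVP. The transition state is early in all four members.

How long is C8-C9 at this point? In rising order of the length of C8-C9 at the transition state: the methoxy member, 2.31 Å; the fluoro member, 2.43 Å, and the methyl member, 2.44 Å, about the same; the chloro member, 2.48 Å.

Does the C8-C9 distance go along with the barrier?

Among the four members, in every pair that differs in both, the lower barrier in electronic energy above the separated molecules at ωB97M-V/def2-TZVP//B3LYP-D3(BJ)/def2-SVP in the gas phase goes with the longer C8-C9 distance at the transition state.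

The other new bond is O3-C1. In rising order of the length of O3-C1 at the transition state: the chloro member, 2.25 Å; the fluoro member, 2.29 Å, and the methoxy member, 2.29 Å, about the same; the methyl member, 2.38 Å.

In the methoxy, methyl and fluoro members, which of the two new bonds has come further? At the transition state of the methoxy member, C8-C9 and O3-C1 are about equally far along, and at the transition state of the methyl member, C8-C9 and O3-C1 are about equally far along. O3-C1 and C8-C9 are about equally far along at the transition state of the fluoro member.

Now the charges, beginning with the carbon that bears the varied group. What does each group leave on C9 at the saddle point? In rising order of the charge on C9 at the transition state: the chloro member, -0.12 e; the methyl member, -0.07 e; the methoxy member, 0.12 e; the fluoro member, 0.18 e.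

Does the charge on C9 go along with the barrier?

Among the four members, in four of the five pairs that differ in both, the lower barrier in electronic energy above the separated molecules at ωB97M-V/def2-TZVP//B3LYP-D3(BJ)/def2-SVP in the gas phase goes with the more negative charge on C9 at the transition state, in the other one with the more positive.

The charge on C1 comes next. The calculation places -0.09 e on C1 at the transition state of the methoxy member and -0.07 e on C1 at the transition state of the fluoro member. Beside them stand -0.04 e on C1 at the transition state of the methyl member and -0.03 e on C1 at the transition state of the chloro member.

What about O3, the atom of the three-atom molecule that bonds to C1 in the product? The optimised structures have -0.41 e on O3 at the transition state of the methoxy member and -0.41 e on O3 at the transition state of the methyl member. The two halogen members show -0.39 e on O3 at the transition state of the fluoro member and -0.39 e on O3 at the transition state of the chloro member.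

One quantity is left, and it belongs to the complete step and to no single point on the path. What does the step come to, from the separate molecules to the fused ring product? In rising order of the reaction energy in electronic energy between the separate, relaxed molecules of the two sides at ωB97M-V/def2-TZVP//B3LYP-D3(BJ)/def2-SVP in the gas phase: the chloro member, -68.0 kcal/mol; the fluoro member, -66.9 kcal/mol, and the methyl member, -66.5 kcal/mol, about the same; the methoxy member, -65.3 kcal/mol.

Does the reaction energy go along with the barrier?

Among the four members, in every pair that differs in both, the lower barrier in electronic energy above the separated molecules at ωB97M-V/def2-TZVP//B3LYP-D3(BJ)/def2-SVP in the gas phase goes with the lower reaction energy between the separate, relaxed molecules of the two sides.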